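Which bonds, named by their atom labels, have to be made and broken in this reaction? `COC(=O)[C:2]1=[C:7](c2cccc([N+](=O)[O-])c2)[O:1][C:9](=[O:8])[C:5]1=[O:3]>>COC(=O)[C:2]([C:7](c1cccc([N+](=O)[O-])c1)=[O:1])=[C:5]=[O:3].[C-:9]#[O+:8]`

The step drawn here, read from left to right, is a loss of carbon monoxide from a furan-2,3-dione to an alpha-oxoketene.

Two bonds break: O1-C9 and C9-C5. No pair of atoms that stand apart in the reactant becomes newly bonded. The two breaking bonds share the atom C9, and C9 leaves with O8 as the carbon monoxide on the right of the arrow.

What do these bonds belong to on the left? The reactant holds a five-membered ring of C2, C7, O1, C9 and C5. C2 and C7 are joined by a double bond, O1 links C7 to C9, C9 is bonded to C5, and C5 is bonded to C2. The ring carries two carbonyl groups on neighbouring atoms: C9 with O8, and C5 with O3.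

What happens to the other bonds between the labelled atoms? O1-C7 rises to a double bond, and O1 becomes the oxygen of a ketone at C7. C2-C7 drops to a single bond. C5-C2 rises to a double bond. C9-O8 rises to a triple bond. C2, C5 and O3 then make up the ketene unit of the product.

Which groups sit on or next to the reacting atoms? C2 bears a methyl ester group, attached through its carbonyl carbon, on both sides of the arrow. C7 bears a phenyl ring, and that ring carries a nitro group at a meta position relative to C7. C5 and C9 carry nothing beyond their ring bonds and their oxygens. No ring atom bears a hydrogen.

What stands on the right of the arrow? The five-membered ring is gone. In the larger product, C2 is bonded to the ester group, to the ketone carbon C7 and to C5 of the ketene unit. The nitro-bearing phenyl ring stays on C7 and the ester group stays on C2, both unchanged as drawn. The second product is the carbon monoxide made of C9 and O8.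

Counted from the minimum at the reactant end of the path, the energies are electronic, at B3LYP-D3(BJ)/def2-SVP in the gas phase; how far a bond has come is measured by the share made of its change in Wiberg bond order from end to end of the path. 28.7 kcal/mol up to the saddle point, +16.2 kcal/mol from end to end of the path. At the saddle point O1-C9 measures 2.08 Å (bond order 0.23) and C9-C5 measures 2.06 Å (bond order 0.37).

On the mean the two breaking bonds have come 67% of their way at the saddle point; the 158 steps of its class computed alike show a median of 69%, eight of ten between 65% and 74%: this step lies inside that span. Up to a reaction energy of +18.8 kcal/mol, their median, these steps make up the less uphill half, with saddle points at a median of 67%; the other half at 72%: in this class the bonds have come less far at the saddle points of the less uphill steps; this step is of the less uphill half. Beside two other classes computed alike, from the most downhill on, each with its median reaction energy and the median of how far the bonds have come at its saddle points: 1,461 steps of the kind a 1,3-dipolar cycloaddition of a nitrile oxide to an alkene: -34.6 kcal/mol, 26%; 614 steps of the kind a hetero-Diels-Alder reaction of a diene with a heterodienophile: -15.4 kcal/mol, 43%; this step's own class, 158 steps: +18.8 kcal/mol, 69%. Of every 100 steps of this step's class 78 have the bond in O1-C9's place further along at the saddle point, 0 the one in C9-C5's place, and in 22 the two are level or no call can be made; in this step O1-C9 is the further along. In this step's class the bonds have come within 5 points of the class's median in eight of ten or more of the steps: so much to allow for on a next step of the class; less far the less uphill that next step is. B3LYP-D3(BJ)/def2-SVP puts this step's reaction energy too high: on the same geometries ωB97M-V/def2-TZVP gives +7.3 kcal/mol. At ωB97M-V/def2-TZVP the median reaction energy for this step's class would be about +12 kcal/mol in place of +18.8 kcal/mol. At ωB97M-V/def2-TZVP the median reaction energy for the 1,3-dipolar cycloaddition of a nitrile oxide to an alkene would be about -45 kcal/mol in place of -34.6 kcal/mol.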